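Let us begin with what the forecaster could see, and what not. It had the two reactants, `C[NH:4][CH:5](C)[CH3:7]` and `N[N:6]=[O:3]`, and the two products, `C[CH:5]=[CH2:7]` and `C[NH:4][N:6](N)[OH:3]`. It had the list of bonds that change. It had no energy, no length and no bond order from any calculation.

What can you read off the drawings yourself? N4-N6 forms and H7-O3 forms. C5-N4 breaks and C7-H7 breaks. C5-C7 rises to a double bond, and N6-O3 drops to a single bond. The reacting atoms C5, C7, H7, O3, N6 and N4 make a ring of six atoms at the transition state.

How did the forecaster get to a barrier? It reasoned that nothing helps the breaking bonds. The forecaster judged the amine a poor leaving group from a plain secondary carbon, and it thought H7 not acidic. It reasoned that the nitroso nitrogen should be only a weak electrophile because its amino neighbour feeds electrons into it. Such transfers between neutral closed-shell partners would be costly, the forecaster thought, and it picked a value in the middle of the range it had in mind.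

And the look of the transition state? The forecaster expected the products to lie above the reactants in energy. It concluded that the transition state should therefore be late. C5-N4 was expected to be stretched beyond a single bond, with cation character at C5 that the methyl group would support. N4-N6 should be only somewhat longer than an ordinary single bond between two nitrogens, the forecaster thought.

Bond orders (Wiberg, IAO basis) and IAO charges are ours, at B3LYP-D3(BJ)/def2-SVP on the geometries of the RGD1 data set. The saddle point and the energies are that set's own: electronic energies at B3LYP-D3/TZVP in the gas phase, each side as the set optimised it, each molecule on its own. The set assigned the saddle point to this reaction with a trained classifier, and it reports no path followed from it at a DFT level.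

Take the new nitrogen-nitrogen bond to begin with. The optimised saddle point has an N4-N6 distance of 1.60 Å at the transition state, and the forecast of 1.60 Å for N4-N6 was exactly right, which counts as a hit. Its bond order tells you how much of a bond that is: a bond order of 0.80 for N4-N6.

What about the bond from carbon to the leaving nitrogen? There the structure shows a C5-N4 distance of 1.92 Å. On this length, the forecast of 2.20 Å for C5-N4 was 0.28 Å too long. The calculation assigns it a bond order of 0.50 for C5-N4.

The hydrogen sits between its two partners, with a C7-H7 distance of 1.41 Å and an H7-O3 distance of 1.22 Å.

How far has each bond come? Among the two forming bonds, N4-N6 has made 80% of its change in bond order, and H7-O3 has made 52% of its change in bond order. Among the two breaking bonds, C5-N4 has made 50% of its change in bond order, and C7-H7 has made 56% of its change in bond order. As a single figure for the ring, the four forming and breaking bonds have made 59% of their change in bond order on average. The blind forecast that the transition state would be late does not hold: the saddle point is central.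

Now the energies. Between the two sides you find a reaction energy of 33.4 kcal/mol. The way back has a 40.8 kcal/mol reverse barrier above the separate products. How high is the forward climb? It comes out as a barrier of 74.2 kcal/mol above the separate reactants. The blind forecast of 64.0 kcal/mol for the barrier was 10.2 kcal/mol too low.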